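The groups on and next to the reacting atoms can be read straight off the drawn reaction, `COC(=O)[N-:8]/[N+:2](C)=[N:4]/C.FC(F)(F)[C:5]#[CH:7]>>COC(=O)[N:8]1[N:2](C)[N:4](C)[CH:7]=[C:5]1C(F)(F)F`. As drawn, from left to right, this step is a 1,3-dipolar cycloaddition of an azimine to an alkyne. The azimine `COC(=O)[N-:8]/[N+:2](C)=[N:4]/C` is a chain of three nitrogen atoms, N8, N2 and N4. Its terminal atom N8 carries a methoxycarbonyl group and the formal negative charge. The central atom N2 carries a methyl group and the formal positive charge. The other terminal atom, N4, also carries a methyl group and is drawn with a double bond to N2. The alkyne `FC(F)(F)[C:5]#[CH:7]` has a hydrogen on C7 and a trifluoromethyl group on C5, so the two ends of its triple bond are differently substituted. On the product side stands one molecule, `COC(=O)[N:8]1[N:2](C)[N:4](C)[CH:7]=[C:5]1C(F)(F)F`, with a ring of five atoms. Two bonds form. N4-C7 joins the methyl-bearing end of the nitrogen chain to the hydrogen-bearing carbon of the alkyne. N8-C5 joins the end with the methoxycarbonyl group to the carbon with the trifluoromethyl group, and these two groups stand on adjacent ring atoms in the product. None of the connections drawn on the reactant side is gone from the product, but two bonds are drawn with a reduced multiplicity. N4-N2 drops to a single bond. C7-C5 drops to a double bond. The formal charges drawn on N8 and N2 are absent from the product. The level is B3LYP-D3(BJ)/def2-SVP in the gas phase, for geometries and harmonic frequencies too; the class is one in which two molecules become one; both reaction energies are taken between the separate, relaxed molecules of the two sides, the reactant side's energy being taken off the product side's. A correction of +3.8 kcal/mol leads from this step's reaction energy of -68.8 kcal/mol in electronic energy to -65.0 kcal/mol with zero-point energy. The correction is a change in zero-point energy, the energy that every vibration keeps even at absolute zero: where two molecules join, part of their translation and rotation turns into new vibrations, which add to the product side's zero-point energy. Leaving the class aside and counting all 22,029 computed steps in which two molecules become one, none larger than 28 non-hydrogen atoms, the middle one of the corrections is +4.5 kcal/mol; four in five stay between +3.4 kcal/mol and +5.6 kcal/mol; where no class is known, add 4.5 kcal/mol to the electronic reaction energy and keep a margin of 1.1 kcal/mol. That margin comes from the classes counted, most of them cycloadditions, and holds less often outside them. The 413 steps counted for this class have their median correction at +4.1 kcal/mol, and four in five of the corrections lie between +3.6 kcal/mol and +4.5 kcal/mol; this step lies inside that range. With the class known, add 4.1 kcal/mol to a further step's electronic reaction energy to get the one with zero-point energy, with a margin of 0.5 kcal/mol (how far that range reaches from its median); the two margins come from how far the corrections scatter; the error of the level itself is in neither. On this step the coarser rule gives -64.3 kcal/mol against -65.0 kcal/mol computed: 0.7 kcal/mol apart, inside the coarser rule's margin of 1.1 kcal/mol. The class's rule on this step: -68.8 kcal/mol plus 4.1 kcal/mol gives -64.7 kcal/mol, 0.3 kcal/mol from the computed -65.0 kcal/mol, inside the class's margin of 0.5 kcal/mol; here the class's rule comes nearer. On the same geometries the more reliable ωB97M-V/def2-TZVP gives this step an electronic reaction energy of -66.4 kcal/mol.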